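`CC(=O)[C:6]#[N+:8][O-:7].CN(C)C(=O)[C:4]#[N:1]`

An acetyl group sits on C6, and a dimethylamide group, joined through its carbonyl carbon, sits on C4. C6 is the carbon of the nitrile oxide `CC(=O)[C:6]#[N+:8][O-:7]`, in the chain C6, N8, O7, with a formal positive charge on N8 and a formal negative charge on O7. C4 is the cyano carbon of the nitrile `CN(C)C(=O)[C:4]#[N:1]`, and N1 is its terminal nitrogen, which carries no substituent. The reaction as drawn is `CC(=O)[C:6]#[N+:8][O-:7].CN(C)C(=O)[C:4]#[N:1]>>CC(=O)[c:6]1[n:8][o:7][c:4](C(=O)N(C)C)[n:1]1`.

The step drawn here, read from left to right, is a 1,3-dipolar cycloaddition of a nitrile oxide to a nitrile.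

Which new bonds join the two molecules? Two bonds form. C6-N1 forms between the carbon of the nitrile oxide and the nitrogen of the nitrile. O7-C4 forms between the oxygen of the nitrile oxide and the cyano carbon. Each end of the chain thus meets one end of the cyano group. At the saddle point the reacting atoms form a ring of five atoms.

What becomes of the triple bonds? C6-N8 and N1-C4 are triple as drawn in the reactants. In the product neither is triple, and each is a bond of the new ring.

What is new in the product? It has a five-membered ring of two carbons, two nitrogens and one oxygen, and the formal charges are gone. The ring carbon C6 now bears the acetyl group, and the ring carbon C4 bears the dimethylamide group. Both nitrogens carry no substituent, and every atom of the two reactants is still present.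

Barriers from the separated molecules, in electronic energy, in the gas phase, on geometries optimised at B3LYP-D3(BJ)/def2-SVP.

The barrier of this step: 6.8 kcal/mol at B3LYP-D3(BJ)/def2-SVP; 9.9 kcal/mol at B3LYP-D3(BJ)/def2-TZVP; the move, +3.1 kcal/mol.

The class's own record, 56 steps computed alike: a median move of +2.6 kcal/mol, eight of ten from +1.9 kcal/mol to +3.4 kcal/mol: this step lies inside that span.

What to allow for on a next step of this class computed alike: 0.8 kcal/mol around the barrier at B3LYP-D3(BJ)/def2-SVP with the class's median added, as in eight of ten or more of these steps.

This step's own sum, 9.4 kcal/mol, misses its barrier at B3LYP-D3(BJ)/def2-TZVP by 0.5 kcal/mol: within the allowance; without the median added the miss is 3.1 kcal/mol; this step is itself among the 56 steps counted.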